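How high is the barrier of `C[C@H:9]([C:5]#N)[C@@H:3](O)[C:2](=O)O>>C/[CH:9]=[CH:3]\O.N#[C:5][C:2](=O)O`, and where between reactant and products does its transition state stand? The answer is wanted in the following convention. The energies are electronic energies at B3LYP-D3/TZVP in the gas phase, each side as the set optimised it, each molecule on its own: the energies and the saddle point come from the RGD1 data set, which assigned the saddle point to this reaction with a trained classifier and reports no path followed from it at a DFT level. Ours are the bond orders (Wiberg, IAO basis) and the IAO charges, at B3LYP-D3(BJ)/def2-SVP on the set's geometries.

In the reactant, C9 carries a methyl group and the cyano carbon C5, and its neighbour C3 carries a hydroxyl group and the carboxyl carbon C2. In the products, C5 and C2 are bonded to each other in cyanoformic acid, and C9 and C3 are the two ends of an enol double bond. So C9-C5 breaks, C3-C2 breaks, C2-C5 forms, and C3-C9 rises to a double bond. The four reacting atoms form a ring of four atoms at the transition state.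

What are the distances in this ring? The optimised saddle point has 1.81 Å for C2-C5 and 1.63 Å for C3-C2 and 2.25 Å for C9-C5 at the transition state. How much of its change has each bond made there? On the two breaking bonds: C9-C5 has made 82% of its change in bond order, and C3-C2 has made 20% of its change in bond order. On the new bond: C2-C5 has made 59% of its change in bond order. What becomes of the bond between the two enol carbons? The calculation finds a bond order of 1.12 for C3-C9. How evenly do the changes run? The measure of this is a synchronicity of 0.69 at the transition state. Where does the transition state stand overall? On the mean: the three forming and breaking bonds have made 54% of their change in bond order on average at the transition state, and this is a central transition state.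

How high is the saddle point? The computed energies give a barrier above the reactant that comes to 87.0 kcal/mol. The balance of the two sides is a reaction energy of 29.5 kcal/mol. For the back reaction there is a reverse barrier of 57.5 kcal/mol above the separate products.

In short: a barrier of 87.0 kcal/mol above the reactant at B3LYP-D3/TZVP; a central transition state.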